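`CC(=O)O[C@H]1C(C)(C)[C@@H:6]2[CH:3]=[CH:2][C@H:7]1[C:4](=O)[O:8]2`

The bonds to watch are C7-C4 and C6-O8, labelled in the reaction as drawn: `CC(=O)O[C@H]1C(C)(C)[C@@H:6]2[CH:3]=[CH:2][C@H:7]1[C:4](=O)[O:8]2>>O=[C:4]=[O:8].CC(=O)O[C@H]1C(C)(C)[CH:6]=[CH:3][CH:2]=[CH:7]1`. As drawn, from left to right, this step is a retro-Diels-Alder loss of carbon dioxide from the bicyclic adduct of a 2-pyrone and an alkene. The starting material, `CC(=O)O[C@@H]1[C@H:7]2[CH:2]=[CH:3][C@H:6]([O:8][C:4]2=O)C1(C)C`, is a cage with three two-atom bridges strung between the bridgehead carbons C6 and C7. One bridge is the C2-C3 double bond. The second is the lactone, C4 and O8, with C4 carrying the carbonyl oxygen. The third is a saturated pair: a carbon with the acetate group and a carbon with two methyl groups. C6 carries one hydrogen, and its neighbours are O8, C3 and the dimethyl carbon. C7 carries one hydrogen, and its neighbours are C4, C2 and the acetate-bearing carbon. The lactone and alkene bridges make up one six-membered ring, running C6, C3, C2, C7, C4, O8. C7-C4 breaks and C6-O8 breaks, and the lactone bridge comes away whole as carbon dioxide, `O=[C:4]=[O:8]`. In it O8-C4 rises to a double bond, and C4 now carries two oxygens and nothing else. The other product is `CC(=O)O[C@@H]1[CH:7]=[CH:2][CH:3]=[CH:6]C1(C)C`, a six-membered carbocycle. In that ring C7-C2 rises to a double bond, C3-C6 rises to a double bond, and C2-C3 drops to a single bond between them. C6 and C7 are now alkene carbons, each with its hydrogen. Electronic energies in the gas phase, barriers from the reactant at its lowest located minimum; both levels on geometries from B3LYP-D3(BJ)/def2-SVP. This step's barrier reads 31.7 kcal/mol at B3LYP-D3(BJ)/def2-SVP and 29.3 kcal/mol at B3LYP-D3(BJ)/def2-TZVP, a move by -2.4 kcal/mol. Eight of ten of the 244 steps of its class computed alike show a move between -3.0 kcal/mol and -1.9 kcal/mol, with a median of -2.4 kcal/mol: this step lies inside that span. In eight of ten or more of these steps the class's median, added to the barrier at B3LYP-D3(BJ)/def2-SVP, gave the barrier at B3LYP-D3(BJ)/def2-TZVP to within 0.6 kcal/mol: on a next step of the class computed alike allow for that much. With nothing added this step's barriers at B3LYP-D3(BJ)/def2-SVP and at B3LYP-D3(BJ)/def2-TZVP lie 2.4 kcal/mol apart; once the median is added the distance is 0.0 kcal/mol (the sum: 29.3 kcal/mol): within the allowance. This step is itself among the 244 steps counted. This step's barrier is better taken from ωB97M-V/def2-TZVP, which on the same geometries gives 38.7 kcal/mol.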